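`CO/[CH:5]=[CH:6]\[CH:3]=[CH2:7].O=C/[CH:1]=[CH:9]/Cl>>CO[C@@H:5]1[CH:6]=[CH:3][CH2:7][C@@H:1](C=O)[C@@H:9]1Cl`

`Cl/[CH:5]=[CH:6]\[CH:3]=[CH2:7].O=C/[CH:1]=[CH:9]/Cl>>O=C[C@H:1]1[CH2:7][CH:3]=[CH:6][C@H:5](Cl)[C@@H:9]1Cl`

As drawn, from left to right, either reaction is a Diels-Alder reaction.

One group separates the two structures: C5 of the diene bears a methoxy group in the methoxy member and a chlorine atom in the chloro member. Each diene is an open chain of four carbons, C5, C6, C3 and C7, with double bonds between the outer pairs and a methylene end at C7. The other molecule is the same in both reactions: a carbon-carbon double bond between C1 and C9, with a formyl group on C1 and a chlorine atom on C9. No bond breaks in either member, and two bonds form in both: C7-C1 and C5-C9. In the same step, C7-C3 drops to a single bond, C6-C5 drops to a single bond, C1-C9 drops to a single bond, and C3-C6 rises to a double bond. C5, the carbon with the varied group, is itself an end of the new bond to C9. Each product is a six-membered carbon ring of C5, C6, C3, C7, C1 and C9, with one ring double bond, between C3 and C6. In it C7 is a methylene carbon, C1 bears the formyl group and C9 a chlorine atom, while C5 keeps the varied group.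

No lower barrier is named where the two lie within 1.0 kcal/mol; electronic energy and the gas phase apply to every barrier here; for either member a barrier is the height above the separated molecules; the geometries come from B3LYP-D3(BJ)/def2-SVP for both levels. The members are compared by their endo transition states, and the exo ones are left out.

At B3LYP-D3(BJ)/def2-SVP one finds a barrier of 16.0 kcal/mol for the methoxy member and of 18.2 kcal/mol for the chloro member; the gap is 2.2 kcal/mol, and the lower barrier is the methoxy member's.

At B3LYP-D3(BJ)/def2-TZVP, the methoxy member has a barrier of 21.4 kcal/mol and the chloro member one of 23.3 kcal/mol; the methoxy member's is the lower by 1.9 kcal/mol.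

The barriers move by +5.4 kcal/mol for the methoxy member and by +5.1 kcal/mol for the chloro member between B3LYP-D3(BJ)/def2-SVP and B3LYP-D3(BJ)/def2-TZVP; taken as the chloro member's barrier less the methoxy member's, the gap is +2.2 kcal/mol at B3LYP-D3(BJ)/def2-SVP and +1.9 kcal/mol at B3LYP-D3(BJ)/def2-TZVP, a move of 0.3 kcal/mol.

With 3,505 pairs of 3,749 reactions of this class counted, a gap moves by 0.3 kcal/mol in the median where a barrier moves by 4.1 kcal/mol (sizes alone), and by 0.7 kcal/mol or less in eight pairs of ten; where the gap is called at B3LYP-D3(BJ)/def2-SVP, in 2,051 pairs, the order holds at B3LYP-D3(BJ)/def2-TZVP in 1,809, turns in 2 and is too close to call in 240; the count takes in this pair too.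

Turning to a further pair of the class, the gap at B3LYP-D3(BJ)/def2-TZVP is estimated as the gap at B3LYP-D3(BJ)/def2-SVP, plus or minus 0.7 kcal/mol in eight cases of ten; a barrier by itself moves by 4.1 kcal/mol in the median, at least twice as far as a gap (0.3 kcal/mol); these numbers are on the change of level alone, not on how true either level is.

This pair's gap moves by 0.3 kcal/mol, within the allowance of 0.7 kcal/mol; and the order stands: the lower barrier is the methoxy member's at B3LYP-D3(BJ)/def2-SVP and at B3LYP-D3(BJ)/def2-TZVP.

How often such an estimate holds was counted on some computed cases of the class; for further cases it may hold less often.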